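The nitrone `COC(=O)C[N+:5](=[CH2:1])[O-:8]` has a carbon end, C1, that bears only hydrogens, a central nitrogen, N5, with a formal positive charge, and an oxygen end, O8, with a formal negative charge. N5 also carries a methylene group, and the methyl ester group stands on that methylene, one atom away from N5. The partner `C1C[CH:4]=[CH:6]1` is cyclobutene: C4 and C6 are the two carbons of its double bond, each bears one hydrogen, and each is tied to a ring methylene, and the two methylenes complete the four-membered ring. No group with a double bond of its own is attached to either reacting carbon.

The reaction as drawn is `COC(=O)C[N+:5](=[CH2:1])[O-:8].C1C[CH:4]=[CH:6]1>>COC(=O)C[N:5]1[CH2:1][C@@H:6]2CC[C@@H:4]2[O:8]1`. C1-C6 forms and O8-C4 forms, closing a five-membered ring fused to the four-membered ring. C1-N5 drops to a single bond, and C6-C4 drops to a single bond as well. Both paths make these same two new bonds, and in both the reacting atoms form a ring of five atoms at the transition state; the fork lies in the name of the approach. Path 1, with the product `COC(=O)C[N:5]1[CH2:1][C@@H:6]2CC[C@@H:4]2[O:8]1`, is endo: the rest of the alkene's ring, the ring that holds C6 and C4, points to the side of N5. Path 2, with the product `COC(=O)C[N:5]1[CH2:1][C@H:6]2CC[C@H:4]2[O:8]1`, is exo: that ring points away from N5. The two product structures are mirror images, and the hand drawn at C6 and C4 is arbitrary: each path gives both enantiomers.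

The forecaster reasoned that no conjugating group could hold the endo approach together. It expected the ring methylenes of the alkene to lie close to the group on N5 in that approach. The forecaster thought that this repulsion would have nothing to offset it. In the exo approach those methylenes should point into open space. The forecaster judged that the two approaches would be electronically alike. The ester group was thought to be too remote to tell them apart. The forecaster expected that path 2 would have the lower barrier, and it guessed a figure for the gap between the two.

Unless the sentence names something else, read every energy as electronic energy at ωB97M-V/def2-TZVP on geometries from B3LYP-D3(BJ)/def2-SVP in the gas phase and every barrier as measured from the separated molecules. For the order of the two barriers, the blind forecast that path 2 would have the lower barrier holds: the barrier in electronic energy above the separated molecules at ωB97M-V/def2-TZVP//B3LYP-D3(BJ)/def2-SVP in the gas phase on path 2, 9.2 kcal/mol, is lower than that on path 1, 13.0 kcal/mol. The blind forecast of 1.5 kcal/mol for the gap by which path 2 would lie below the other, both barriers taken in electronic energy above the separated molecules at ωB97M-V/def2-TZVP//B3LYP-D3(BJ)/def2-SVP in the gas phase, came out 2.3 kcal/mol too small. In the calculation, the barrier in electronic energy above the separated molecules at ωB97M-V/def2-TZVP//B3LYP-D3(BJ)/def2-SVP in the gas phase of path 2 lies 3.8 kcal/mol below that of path 1. Path 2 is favoured over path 1, of the paths computed.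

The saddle points themselves come next, and for them the charges are IAO charges and the bond orders are of Wiberg's kind, in the IAO basis, at B3LYP-D3(BJ)/def2-SVP. The transition state is early in both paths. For C1-C6, O8-C4 and the atoms at their ends, the two paths are about the same in the share of its change in bond order that C1-C6 has made, the share of its change in bond order that O8-C4 has made, the charge on C1, the charge on O8, the charge on C6 and the charge on C4, all at the transition state. The products are the next point of comparison: the reaction energy in electronic energy between the separate, relaxed molecules of the two sides at ωB97M-V/def2-TZVP//B3LYP-D3(BJ)/def2-SVP in the gas phase on path 1, -46.4 kcal/mol, and that on path 2, -46.4 kcal/mol, are about the same. The geometry level offers a second view of the same two saddle points: the barrier in electronic energy above the separated molecules at B3LYP-D3(BJ)/def2-SVP in the gas phase on path 2, 3.2 kcal/mol, is lower than that on path 1, 7.3 kcal/mol.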